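Across eight members that differ in a single group, what changes along with the barrier? The case is best read from one drawn reaction, that of the trimethylsilyl member: `O=[C:3]=[C:5](F)F.CC[C:2]#[C:7][Si](C)(C)C>>CC[C:2]1=[C:7]([Si](C)(C)C)[C:5](F)(F)[C:3]1=O`. The ketene `O=[C:3]=[C:5](F)F` meets the alkyne `CC[C:2]#[C:7][Si](C)(C)C`, and two bonds form, C5-C7 and C3-C2. C5-C3 drops to a single bond, and C2-C7, triple in the alkyne, is drawn double in the product. The product `CC[C:2]1=[C:7]([Si](C)(C)C)[C:5](F)(F)[C:3]1=O` carries a four-membered ring. All eight members share this ketene, these bond changes and an ethyl group on C2.

What varies is the group on C7, bonded directly to a carbon that takes up a new bond. As drawn, the members fall into three sets by the atom attached to C7. Silicon stands there in the trimethylsilyl member alone. Oxygen stands there in the acetoxy member, `CCC#COC(C)=O`, and the trifluoromethoxy member, `CCC#COC(F)(F)F`. Carbon stands there in the other five: a methylene carbon in the propyl, (trimethylsilyl)methyl and isobutyl members, a ring carbon in the cyclobutyl member, `CCC#CC1CCC1`, and a carbon carrying three methyl groups in the tert-butyl member, `CCC#CC(C)(C)C`. In the (trimethylsilyl)methyl member, `CCC#CC[Si](C)(C)C`, silicon is bonded to that methylene carbon.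

How high is the climb in each set? Here the level is ωB97M-V/def2-TZVP//B3LYP-D3(BJ)/def2-SVP in the gas phase, energies are told in electronic energy and a barrier is measured from the complex of the two partners, save where something else is named. For the oxygen-bound set, the highest barriers in electronic energy above the complex of the two partners at ωB97M-V/def2-TZVP//B3LYP-D3(BJ)/def2-SVP in the gas phase in the series are about the same: 10.0 kcal/mol for the trifluoromethoxy member and 10.0 kcal/mol for the acetoxy member. Between the silicon-bound member and one of the chains, the barrier in electronic energy above the complex of the two partners at ωB97M-V/def2-TZVP//B3LYP-D3(BJ)/def2-SVP in the gas phase for the trimethylsilyl member, 6.0 kcal/mol, and that for the propyl member, 5.8 kcal/mol, are about the same. For the two groups branched at the attached carbon, the barrier in electronic energy above the complex of the two partners at ωB97M-V/def2-TZVP//B3LYP-D3(BJ)/def2-SVP in the gas phase for the cyclobutyl member, 5.9 kcal/mol, and that for the tert-butyl member, 5.3 kcal/mol, are about the same. The isobutyl chain comes out with a barrier of 5.8 kcal/mol in electronic energy above the complex of the two partners at ωB97M-V/def2-TZVP//B3LYP-D3(BJ)/def2-SVP in the gas phase for the isobutyl member. The calculation assigns the remaining chain a barrier of 4.5 kcal/mol in electronic energy above the complex of the two partners at ωB97M-V/def2-TZVP//B3LYP-D3(BJ)/def2-SVP in the gas phase for the (trimethylsilyl)methyl member. The eight members cover a range of 5.5 kcal/mol between the lowest and the highest value of the barrier in electronic energy above the complex of the two partners at ωB97M-V/def2-TZVP//B3LYP-D3(BJ)/def2-SVP in the gas phase in the series.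

Now the reaction energies. In rising order of the reaction energy in electronic energy between the minima at the two ends of the path at ωB97M-V/def2-TZVP//B3LYP-D3(BJ)/def2-SVP in the gas phase: the trifluoromethoxy member, -80.9 kcal/mol, and the acetoxy member, -80.2 kcal/mol, about the same; the (trimethylsilyl)methyl member, -71.6 kcal/mol, and the isobutyl member, -71.3 kcal/mol, and the tert-butyl member, -71.3 kcal/mol, and the propyl member, -71.2 kcal/mol, and the cyclobutyl member, -70.8 kcal/mol, about the same; the trimethylsilyl member, -62.4 kcal/mol. Among the eight members, in twelve of the thirteen pairs that differ in both, the lower barrier in electronic energy above the complex of the two partners at ωB97M-V/def2-TZVP//B3LYP-D3(BJ)/def2-SVP in the gas phase goes with the higher reaction energy between the minima at the two ends of the path, in the other one with the lower; in three further pairs the barrier differs though the reaction energy does not. The geometry of the transition state comes next, and C5-C7 is the distance to read. The two oxygen-bound members show C5-C7 measuring 2.85 Å at the transition state of the trifluoromethoxy member and C5-C7 measuring 2.86 Å at the transition state of the acetoxy member. Among the chains, the optimised structures have C5-C7 measuring 2.76 Å at the transition state of the propyl member, C5-C7 measuring 2.80 Å at the transition state of the (trimethylsilyl)methyl member and C5-C7 measuring 2.77 Å at the transition state of the isobutyl member. The remaining three show C5-C7 measuring 2.76 Å at the transition state of the cyclobutyl member, C5-C7 measuring 2.77 Å at the transition state of the tert-butyl member and C5-C7 measuring 2.72 Å at the transition state of the trimethylsilyl member. Among the eight members, in twelve of the fifteen pairs that differ in both, the lower barrier in electronic energy above the complex of the two partners at ωB97M-V/def2-TZVP//B3LYP-D3(BJ)/def2-SVP in the gas phase goes with the shorter C5-C7 distance at the transition state, in the other three with the longer; in one further pair the barrier differs though that distance does not.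

Progress along the path is the remaining question, and by bond order is meant the Wiberg bond order in the IAO basis, at B3LYP-D3(BJ)/def2-SVP. Which of the two new bonds has come further? In one chain, at the transition state of the (trimethylsilyl)methyl member, C5-C7 is less advanced than C3-C2, and on average the two forming bonds stand at 14% of their change in bond order at the transition state of the (trimethylsilyl)methyl member. For the silicon-bound group, C3-C2 is further along than C5-C7 at the transition state of the trimethylsilyl member. How evenly do the two bonds change? The calculation has a synchronicity of 0.39 at the transition state of the trimethylsilyl member and a synchronicity of 0.26 at the transition state of the acetoxy member. The transition state is early in all eight members.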